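Two bonds have to break in `CC(=O)OC[C@H]1[C@H](C)[C@@H:7]2[CH:8]=[N:5][C@@:2]1(C)[N:6]=[N:1]2>>CC(=O)OC[C@H]1[C@H](C)[CH:7]=[CH:8][N:5]=[C:2]1C.[N:1]#[N:6]`: C2-N6 and N1-C7, and no new connection between atoms has to be made. As drawn, from left to right, this step is a retro-Diels-Alder loss of dinitrogen from the bicyclic adduct of an azine and an alkene.

The reactant is a bicycle with C2 and C7 as bridgeheads and three bridges of two atoms each between them. One bridge is N6 and N1, joined by a double bond, with N6 on C2 and N1 on C7. The second is N5 and C8, also joined by a double bond, with N5 on C2 and C8 on C7. The third is a pair of saturated carbons: the one on C2 carries an acetoxymethyl group, the one on C7 a methyl group, and each has one hydrogen. C2 also bears a methyl group, and C7 and C8 bear one hydrogen each.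

When C2-N6 and N1-C7 break, N1 and N6 leave as dinitrogen, and N6-N1 rises to a triple bond. What stays behind is a six-membered ring of five carbons and N5. C2-N5 rises to a double bond, C7-C8 rises to a double bond, and C8-N5 drops to a single bond. C2 now has three neighbours: N5, its methyl carbon and the ring carbon with the acetoxymethyl group.

Both barriers are electronic energies in the gas phase, counted from the reactant at its lowest located minimum, on geometries from B3LYP-D3(BJ)/def2-SVP. Between B3LYP-D3(BJ)/def2-SVP and ωB97M-V/def2-TZVP this step's barrier moves by +2.2 kcal/mol: from 9.1 kcal/mol to 11.3 kcal/mol. The class's own record, 376 steps computed alike: a median move of +3.3 kcal/mol, eight of ten from +2.8 kcal/mol to +3.8 kcal/mol: this step lies under the lower end of that span. The barrier at ωB97M-V/def2-TZVP of a next step computed alike is estimated by its barrier at B3LYP-D3(BJ)/def2-SVP with the class's median added, give or take 0.5 kcal/mol: eight of ten or more of the counted steps lay inside. If nothing is added, this step's barrier at B3LYP-D3(BJ)/def2-SVP is 2.2 kcal/mol off the one at ωB97M-V/def2-TZVP; adding the median gives 12.4 kcal/mol and leaves 1.1 kcal/mol: outside the allowance. This step is one of the 376 steps counted.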